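The imine `[H]/[N:6]=[CH:2]/[C:9]1(N)C[CH:5]1C` carries its carbon-nitrogen double bond, N6 to C2, directly on a three-membered ring. C2 is attached to the ring carbon C9, which also bears an amino group. The neighbouring ring carbon C5 bears a methyl group, and a methylene carbon completes the ring. The second reactant is the hydrogen molecule `[H][H]`. In the product `C[CH2:5]C/[C:9](N)=[CH:2]/[NH2:6]` the ring is gone. C5-Ha forms and N6-Hb forms, while Hb-Ha breaks and C5-C9 breaks. N6-C2 drops to a single bond and C9-C2 rises to a double bond. The atoms N6, C2, C9, C5, Ha and Hb make up the ring of six atoms at the transition state.

The forecaster reasoned that splitting a strong and nonpolar hydrogen molecule across two remote atoms should be costly. It thought that opening of the small ring and the amino group on C9 would ease the cost, but it still expected a high barrier. The forecaster argued that the hydrogen molecule would have to be polarised and stretched first, with N6 drawing Hb and with Ha pushed toward C5. It expected C5-C9 to let go only once Ha was partly bonded to C5. The forecaster concluded that the transition state would be central, and that the path would run in two stages, hydrogen splitting and then ring opening.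

Two conventions are needed for following the path: the charges are IAO charges and the bond orders are of Wiberg's kind, in the IAO basis, and energies are given in electronic energy at B3LYP-D3(BJ)/def2-SVP in the gas phase, unless something else is named, and a barrier is counted from the complex of the two partners. The place to look at the reactant end is the ring bond and the distance of the hydrogen molecule from its two acceptor atoms: at 1% of the stretch of the path in which the bonds change the electronic energy at B3LYP-D3(BJ)/def2-SVP in the gas phase is 16.8 kcal/mol above the complex of the two partners, with C5-Ha at 2.47 Å (bond order 0.01), N6-Hb at 2.42 Å (0.01), Hb-Ha at 0.76 Å (0.98), C5-C9 at 1.78 Å (0.71). What remains to be located is the top of the profile, and the transition state lies at 78% of the stretch of the path in which the bonds change. The four bonds to inspect there are the same ones: at 78% of the stretch of the path in which the bonds change the electronic energy at B3LYP-D3(BJ)/def2-SVP in the gas phase is 48.5 kcal/mol above the complex of the two partners, with C5-Ha at 1.56 Å (bond order 0.39), N6-Hb at 1.63 Å (0.30), Hb-Ha at 0.96 Å (0.54), C5-C9 at 2.18 Å (0.24). The ring bond can be set against the hydrogen molecule at this geometry, where at the transition state, C5-C9 is further along than Hb-Ha. The two new bonds to hydrogen are placed in the same way along the whole course: along the path C5-Ha lags behind C5-C9, and along the path N6-Hb lags behind C5-C9. The midpoints of the two breaking bonds give the positions: C5-C9 reaches half of its change at 50% of the stretch of the path in which the bonds change, whereas Hb-Ha reaches half of its change at 80% of that stretch. On the sequence of these two bonds, the blind forecast that Hb-Ha would change before C5-C9 along the path does not hold: along the path Hb-Ha lags behind C5-C9. The forecast that the path would run in two stages does not hold: the path runs in one stage. As to the location of the saddle point, the forecast that the transition state would be central holds: judged by how far the bond changes have come, the transition state is central.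

The height of the profile is the remaining question. The top of the path corresponds to a 48.5 kcal/mol barrier in electronic energy above the complex of the two partners at B3LYP-D3(BJ)/def2-SVP in the gas phase. A single-point energy on the same geometries yields a 59.6 kcal/mol barrier in electronic energy above the complex of the two partners at ωB97M-V/def2-TZVP//B3LYP-D3(BJ)/def2-SVP in the gas phase. For the height, the blind forecast of 52.0 kcal/mol for the barrier in electronic energy above the complex of the two partners at B3LYP-D3(BJ)/def2-SVP in the gas phase was 3.5 kcal/mol too high.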